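Start with what the drawing itself can vouch for: `CS(=O)(=O)/[CH:3]=[CH:6]/[CH:1]=[CH2:4].CO/[CH:9]=[CH:7]/C#N>>CO[C@H:9]1[CH2:4][CH:1]=[CH:6][C@H:3](S(C)(=O)=O)[C@@H:7]1C#N`. In the four-carbon chain, C3 carries the methylsulfonyl group and C4 is a methylene end, while the inner carbons C6 and C1 carry hydrogen alone. In the other molecule, C9 carries the methoxy group and C7 carries the cyano group. The drawing joins C4 to C9 and C3 to C7. Two bonds form, C4-C9 and C3-C7, and the product holds a ring of six carbons. C1-C6 rises to a double bond. C4-C1 drops to a single bond. C6-C3 drops to a single bond. C9-C7 drops to a single bond.

The step drawn here, read from left to right, is a Diels-Alder reaction.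

What exactly stands behind any energy for this step? The saddle point and the minima on both sides were optimised at B3LYP-D3(BJ)/def2-SVP, and every other level named here is a single point on those structures. At the saddle point the reacting atoms form a ring of six atoms, and the arrangement is endo, with the cyano group as the reference. Two things remain open. How high is the barrier, and how far does that number depend on the level? A careful reader asks for the convention before accepting any figure. The level is B3LYP-D3(BJ)/def2-SVP in the gas phase, the energies are given in electronic energy and a barrier is counted from the separated molecules, unless something else is named.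

Take the shifts one at a time, beginning with the dispersion term. What does it do to the barrier? At B3LYP-D3(BJ)/def2-SVP, in electronic energy, the D3(BJ) dispersion term lowers the barrier, counted from the separated molecules, by 13.9 kcal/mol. The next question goes to PBE0-D3(BJ)/def2-TZVP. Going from B3LYP-D3(BJ)/def2-SVP to PBE0-D3(BJ)/def2-TZVP//B3LYP-D3(BJ)/def2-SVP, in electronic energy in the gas phase, raises the barrier, counted from the separated molecules, by 2.9 kcal/mol. The same question goes to ωB97M-V/def2-TZVP. Going from B3LYP-D3(BJ)/def2-SVP to ωB97M-V/def2-TZVP//B3LYP-D3(BJ)/def2-SVP, in electronic energy in the gas phase, raises the barrier, counted from the separated molecules, by 8.4 kcal/mol.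

A shift is still a difference, so what are the barriers themselves? Keeping the structures of the saddle point and of the minima on both sides as B3LYP-D3(BJ)/def2-SVP gave them, the barrier in electronic energy above the separated molecules in the gas phase is 17.4 kcal/mol at B3LYP-D3(BJ)/def2-SVP, 31.3 kcal/mol at B3LYP/def2-SVP, 20.3 kcal/mol at PBE0-D3(BJ)/def2-TZVP and 25.8 kcal/mol at ωB97M-V/def2-TZVP.

What of the two ends of the step, the separate reactants and the separate product? The calculation arrives at a reaction energy that comes to -41.0 kcal/mol between the separate, relaxed molecules of the two sides, in electronic energy at B3LYP-D3(BJ)/def2-SVP in the gas phase. Beside it stands a reaction energy that comes to -29.3 kcal/mol between the separate, relaxed molecules of the two sides, in electronic energy at B3LYP/def2-SVP//B3LYP-D3(BJ)/def2-SVP in the gas phase. The third entry is a reaction energy that comes to -40.3 kcal/mol between the separate, relaxed molecules of the two sides, in electronic energy at PBE0-D3(BJ)/def2-TZVP//B3LYP-D3(BJ)/def2-SVP in the gas phase. The fourth is a reaction energy that comes to -39.5 kcal/mol between the separate, relaxed molecules of the two sides, in electronic energy at ωB97M-V/def2-TZVP//B3LYP-D3(BJ)/def2-SVP in the gas phase.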